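Notes to self on the ring-splitting step `C[c:4]1[o:9][nH][c:2](=O)[c:3]1N>>C[C:4]#[C:3]N.O=[C:2]1N[O:9]1`. Start with what is drawn. The reactant `C[c:4]1[o:9][nH][c:2](=O)[c:3]1N` is a five-membered ring. C4 carries a methyl group and is bonded to the ring oxygen O9. C3 carries an amino group and sits between C4 and the carbonyl carbon C2. C2 has its exocyclic oxygen and is bonded to the ring nitrogen, which bears a hydrogen and is itself bonded to O9.

The products are `C[C:4]#[C:3]N` and `O=[C:2]1N[O:9]1`. To get there, C2-C3 breaks and C4-O9 breaks, which frees the C4-C3 unit with its methyl and amino groups still attached. C2-O9 forms, so C2, the nitrogen and O9 end up as a three-membered ring that keeps the carbonyl oxygen on C2. C4-C3 is drawn as a ring bond in the reactant and as a triple bond in the alkyne product. At the saddle point the reacting atoms C2, C3, C4 and O9 form a ring of four atoms.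

The saddle point and the minima on both sides of it were optimised at B3LYP-D3(BJ)/def2-SVP in the gas phase. The other two levels are single points on those geometries.

Questions to keep open while reading on. How high is the barrier for breaking two ring bonds and closing a three-membered ring in the same step? How much does that number move when the level changes? Which way does each level move it?

Convention for everything below: energies are given in electronic energy at B3LYP-D3(BJ)/def2-SVP in the gas phase, unless something else is named, and a barrier is counted from the minimum at the reactant end of the path.

Barriers come next, level by level. For the climb to the four-atom ring, on the geometries optimised at B3LYP-D3(BJ)/def2-SVP, the saddle point's and those of the minima on both sides, the barrier in electronic energy above the minimum at the reactant end of the path in the gas phase comes to 106.8 kcal/mol at B3LYP-D3(BJ)/def2-SVP, 106.7 kcal/mol at M06-2X/def2-TZVP and 105.4 kcal/mol at ωB97M-V/def2-TZVP.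

Now the reaction energies, in the same order of levels. The geometry's own level yields a reaction energy in electronic energy between the minima at the two ends of the path at B3LYP-D3(BJ)/def2-SVP in the gas phase that comes to 75.9 kcal/mol. The second level has a reaction energy in electronic energy between the minima at the two ends of the path at M06-2X/def2-TZVP//B3LYP-D3(BJ)/def2-SVP in the gas phase that comes to 69.2 kcal/mol. The third level has a reaction energy in electronic energy between the minima at the two ends of the path at ωB97M-V/def2-TZVP//B3LYP-D3(BJ)/def2-SVP in the gas phase that comes to 71.1 kcal/mol.

Then the shifts of the barrier against the geometry's own level. For the second level, going from B3LYP-D3(BJ)/def2-SVP to M06-2X/def2-TZVP//B3LYP-D3(BJ)/def2-SVP, in electronic energy in the gas phase, moves the barrier, counted from the minimum at the reactant end of the path, by 0.0 kcal/mol, which counts as about the same. For the third level, going from B3LYP-D3(BJ)/def2-SVP to ωB97M-V/def2-TZVP//B3LYP-D3(BJ)/def2-SVP, in electronic energy in the gas phase, lowers the barrier, counted from the minimum at the reactant end of the path, by 1.4 kcal/mol.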